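Which bonds change in `O=[C:8]=[CH:1]C(F)(F)F.FC(F)(F)C=[C:7]=[O:6]>>O=[C:8]1[C@@H:1](C(F)(F)F)/[C:7](=C\C(F)(F)F)[O:6]1`, and what reaction energy does this step carry? The step drawn here, read from left to right, is a [2+2] cycloaddition of two ketenes to a 4-alkylidene beta-lactone (the diketene type). The bonds to be made are C1-C7 and C8-O6. C1-C8 drops to a single bond, and C7-O6 drops to a single bond. Both reactants are the same compound, a ketene whose end carbon bears a hydrogen and a trifluoromethyl group, and the labels tell the two molecules apart. In one molecule they mark C8, the central carbon of the ketene, and C1, its end carbon. In the other they mark C7, again the central carbon, and O6, its oxygen. C1-C7 joins the end carbon of one molecule to the central carbon of the other, and C8-O6 joins the central carbon of the one molecule to the oxygen of its partner. The product is a single molecule with a four-membered ring of three carbons and one oxygen. C8 carries the carbonyl oxygen of the lactone and is bonded to O6 in the ring. C1 is now a ring carbon with four different groups, and the drawing gives it one definite configuration. C7 carries a double bond out of the ring to a carbon bearing the other trifluoromethyl group, and the drawing gives that double bond a definite geometry. Geometries, harmonic frequencies and energies are all computed at B3LYP-D3(BJ)/def2-SVP in the gas phase; a reaction energy here is the product side's energy less the reactant side's, taken between the separate, relaxed molecules of the two sides; the class is one in which two molecules become one; free energies are for ideal gases at 298.15 K, each species at 1 atm. A correction of +17.9 kcal/mol leads from this step's reaction energy of -26.7 kcal/mol in electronic energy to -8.8 kcal/mol in free energy. Two molecules end as one, so free motion has turned into vibration: the entropy term alone comes to +14.8 kcal/mol; the rest of the correction, +3.1 kcal/mol, is zero-point energy and thermal enthalpy. Leaving the class aside and counting all 22,021 computed steps in which two molecules become one, none larger than 28 non-hydrogen atoms, +18.1 kcal/mol is the median correction, and from +16.1 kcal/mol to +19.7 kcal/mol lie four in five; for a step whose class is not counted, that gives: electronic reaction energy plus 18.1 kcal/mol, margin 2.0 kcal/mol. That margin comes from the classes counted, most of them cycloadditions, and does not hold for every class: many steps that join two molecules add only about 15 kcal/mol. Counting this class alone, 134 steps give a median correction of +17.4 kcal/mol, four in five between +16.9 kcal/mol and +18.1 kcal/mol; this step's own correction lies inside that range. To estimate the reaction energy in free energy of a further step of this class, add 17.4 kcal/mol to its electronic reaction energy and allow 0.7 kcal/mol, that range's farthest reach from its median; such a margin covers the correction alone and says nothing of how accurate either reaction energy is. For this step the count of molecules alone leads to -8.6 kcal/mol, the calculation to -8.8 kcal/mol: a gap of 0.2 kcal/mol, inside the count's margin of 2.0 kcal/mol. Worked with the class's median, -26.7 kcal/mol plus 17.4 kcal/mol comes to -9.3 kcal/mol, 0.5 kcal/mol from the computed -8.8 kcal/mol, inside the class's margin of 0.7 kcal/mol; here the coarser rule comes nearer.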